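`CCO[C:2]1=[CH:6][CH2:10][S:8](=O)(=O)[CH2:5][CH:1]=[CH:4]1>>CCO/[C:2]([CH:6]=[CH2:10])=[CH:4]/[CH:1]=[CH2:5].O=[S:8]=O`

`N#Cc1cccc([C:2]2=[CH:6][CH2:10][S:8](=O)(=O)[CH2:5][CH:1]=[CH:4]2)c1>>N#Cc1cccc(/[C:2]([CH:6]=[CH2:10])=[CH:4]/[CH:1]=[CH2:5])c1.O=[S:8]=O`

The pair shown is made of two reactions of a single class: from left to right as drawn, a cheletropic loss of sulfur dioxide from a 2,7-dihydrothiepine 1,1-dioxide to a hexa-1,3,5-triene whose middle double bond is cis along the chain each time.

Both reactions have a seven-membered ring of six carbons and one sulfur on the left-hand side, and an open chain of six carbons beside sulfur dioxide on the right-hand side. In the ring of each member, S8 carries two oxygens and is bonded to C10 and C5, and the double bonds are C2-C6 and C1-C4. On the right-hand side of each member, S8 and its two oxygens form the sulfur dioxide, and the chain reads C5, C1, C4, C2, C6, C10. For both members the changes are these. C10-S8 breaks and C5-S8 breaks, which opens the ring. C10-C6 rises to a double bond, C2-C4 rises to a double bond, and C1-C5 rises to a double bond. C6-C2 drops to a single bond, and C4-C1 drops to a single bond.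

The one group that is changed stands on C2, on both sides of each reaction. The ethoxy member has an ethoxy group there, bonded to C2 through its oxygen. The 3-cyanophenyl member has a 3-cyanophenyl group there, bonded to C2 through a carbon of the phenyl ring that carries the cyano group. C2 is itself an atom whose bonds change: it is bonded to both C6 and C4. On the right-hand side it is an inner atom of the chain.

What is compared throughout is the electronic reaction energy at B3LYP-D3(BJ)/def2-SVP; lower means more negative or less positive, and a lower member is named only where the two differ by more than 1.0 kcal/mol; the four numbers rest on the structures optimised in the gas phase; one definition serves both members: right-hand side less left-hand side, taken between the separate, relaxed molecules of the two sides.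

The ethoxy member has a reaction energy of 11.8 kcal/mol in the gas phase, the 3-cyanophenyl member one of 13.1 kcal/mol: a difference of 1.3 kcal/mol, and the ethoxy member lies lower.

Taken in a conductor-like polarizable continuum model of toluene, the reaction energy is 13.4 kcal/mol in the ethoxy member's case and 14.9 kcal/mol in the 3-cyanophenyl member's: the ethoxy member is lower in reaction energy by 1.5 kcal/mol.

Run the 3-cyanophenyl member's reaction forwards and the ethoxy member's backwards, on paper: the energy of that exchange is the 3-cyanophenyl member's reaction energy less the ethoxy member's.

The shifts from the gas phase to the conductor-like model of toluene are +1.6 kcal/mol (the ethoxy member) and +1.8 kcal/mol (the 3-cyanophenyl member); the difference was +1.3 kcal/mol and becomes +1.5 kcal/mol: a change of 0.2 kcal/mol.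

From 92 reactions of this class 128 pairs were formed and counted: 0.2 kcal/mol is the median size of a difference's change, 1.6 kcal/mol that of a reaction energy's shift; in eight pairs out of ten the change is 0.4 kcal/mol or less; of 82 pairs with a lower member in the gas phase, that member is still the lower in the conductor-like model of toluene in 75, the other one in none, and the call is too close in 7; this pair is part of that count.

For a pair of the class that was not counted, the difference in the conductor-like model of toluene can be put equal to the one in the gas phase, a rule that is off by 0.4 kcal/mol or less eight times out of ten; the lower member stays the lower in 75 of 82 pairs that can be ranked; single reaction energies are shifted at least twice as much, 1.6 kcal/mol against 0.2 kcal/mol in the median; the counts compare one setting with the other and give no verdict on the continuum model.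

Held against that rule, this pair's difference changes by 0.2 kcal/mol, within the rule's 0.4 kcal/mol; and the ethoxy member keeps the lower reaction energy from the gas phase to the conductor-like model of toluene.

How often such an estimate holds was counted on some computed cases of the class; for further cases it may hold less often.

The gas-phase reaction energies are better taken from ωB97M-V/def2-TZVP, which on the same geometries gives +20.6 kcal/mol for the ethoxy member and +21.0 kcal/mol for the 3-cyanophenyl member.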